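Two bonds have to be made in `C/[C:5](CC#N)=[S+:1]\[O-:7].COC(=O)[CH:9]=[CH2:8]>>COC(=O)[C@H:9]1[O:7][S:1][C@:5](C)(CC#N)[CH2:8]1`: C5-C8 and O7-C9. C5-S1 drops to a single bond, and C8-C9 drops to a single bond. The sulfur-oxygen bond is drawn single on each side of the arrow.

The step drawn here, read from left to right, is a 1,3-dipolar cycloaddition of a sulfine (a thiocarbonyl oxide) to an alkene.

What does the sulfine carry? S1 bears a positive formal charge and is doubly bonded to C5. O7 is bonded to S1 and bears a negative formal charge. C5 carries a methyl group and a cyanomethyl group.

What is its partner? It is methyl acrylate. Its double bond joins C8, a methylene end with two hydrogens, to C9, which bears one hydrogen and the methyl ester group. Neither the cyano group nor the ester group has a bond among those that change.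

Which atoms meet? C5, the carbon of the sulfine, meets the methylene end C8, and O7 meets C9, the alkene carbon that bears the ester group. At the transition state, the reacting atoms C5, S1, O7, C9 and C8 form a ring of five atoms. This transition state is exo, with the ester carbonyl group s-cis to the reacting C8-C9 double bond.

What is new in the product? It has a saturated ring of five atoms, with sulfur and oxygen as neighbours. C5 now bears S1, C8, the methyl group and the cyanomethyl group. C9 now bears O7, C8, the ester group and its hydrogen. Both carbons are drawn as stereocentres, and S1 and O7 carry no formal charge.

Barriers from the separated molecules, in electronic energy, in the gas phase, on geometries optimised at B3LYP-D3(BJ)/def2-SVP. From B3LYP-D3(BJ)/def2-SVP to ωB97M-V/def2-TZVP this step's barrier goes from 10.1 kcal/mol to 21.3 kcal/mol: by +11.2 kcal/mol. Of its class 423 steps are computed alike: for them that move has a median of +11.7 kcal/mol, and eight of ten lie between +10.7 kcal/mol and +12.6 kcal/mol: this step lies inside that span. Add the class's median to a barrier at B3LYP-D3(BJ)/def2-SVP: in eight of ten or more of these steps the sum lay within 1.0 kcal/mol of the barrier at ωB97M-V/def2-TZVP; on a next step of the class allow for as much. Tried on this step: 21.8 kcal/mol expected, 21.3 kcal/mol found at ωB97M-V/def2-TZVP: off by 0.5 kcal/mol, inside the allowance.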